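Start with what is drawn on the board. You have an azide, `Clc1cccc([N:9]=[N+:3]=[N-:4])c1`, and a nitrocyclopentene, `O=[N+]([O-])[C:7]1=[CH:5]CCC1`. Look along the azide chain: N9 carries the chlorophenyl ring, with the chlorine meta to that nitrogen, N3 stands in the middle, and N4 at the end of the chain carries no group at all. Now the ring partner: C7 carries the nitro group, C5 across the double bond carries a hydrogen, and both sit in a ring of five carbons.

What has to happen? Each end of the azide chain must bond to one carbon of the double bond, so two new bonds form, and a new ring of five atoms closes through N9, N3, N4, C5 and C7. How many ways can the ends pair up? Two. One path joins N9 to C7 and N4 to C5; this is the nitro-bearing carbon at substituted nitrogen path, drawn as `Clc1cccc([N:9]=[N+:3]=[N-:4])c1.O=[N+]([O-])[C:7]1=[CH:5]CCC1>>O=[N+]([O-])[C@@:7]12CCC[C@@H:5]1[N:4]=[N:3][N:9]2c1cccc(Cl)c1`. The other joins N9 to C5 and N4 to C7; this is the nitro-bearing carbon at terminal nitrogen path, drawn as `Clc1cccc([N:9]=[N+:3]=[N-:4])c1.O=[N+]([O-])[C:7]1=[CH:5]CCC1>>O=[N+]([O-])[C@@:7]12CCC[C@@H:5]1[N:9](c1cccc(Cl)c1)[N:3]=[N:4]2`. In the drawn products, the aryl-bearing nitrogen sits on the carbon with the nitro group in the one path, and on the carbon with the hydrogen in the other.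

What would you expect from the structures alone? The forecaster reasoned that the nitro group would pull density out of the double bond and that the filled orbital of the azide meeting the empty orbital of the alkene would be decisive. The forecaster thought that the empty orbital would be concentrated on C5 and that the filled orbital would have its largest lobe on N9. That pairing would put N9 onto C5 and N4 onto C7. The forecaster argued that joining C7 to N9 would press the nitro group against the aryl ring. The forecaster expected that the path with the nitro-bearing carbon at terminal nitrogen would have the lower barrier.

Here the level is ωB97M-V/def2-TZVP//B3LYP-D3(BJ)/def2-SVP in the gas phase, energies are told in electronic energy and a barrier is measured from the separated molecules, save where something else is named. The blind forecast that the nitro-bearing carbon at terminal nitrogen path would have the lower barrier does not hold: the barrier in electronic energy above the separated molecules at ωB97M-V/def2-TZVP//B3LYP-D3(BJ)/def2-SVP in the gas phase on the nitro-bearing carbon at substituted nitrogen path, 15.2 kcal/mol, and that on the nitro-bearing carbon at terminal nitrogen path, 15.4 kcal/mol, are about the same.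

What do the two saddle points look like? The charges are IAO charges and the bond orders are of Wiberg's kind, in the IAO basis, at B3LYP-D3(BJ)/def2-SVP. Take the path with the nitro-bearing carbon at substituted nitrogen. N9-C7 has covered 28% of the way to its product bond order at the transition state of the nitro-bearing carbon at substituted nitrogen path, and N4-C5 has covered 42% of the way to its product bond order. Now turn to the other path. N9-C5 has covered 35% of the way to its product bond order at the transition state of the nitro-bearing carbon at terminal nitrogen path, and N4-C7 has covered 32% of the way to its product bond order. How do you read that pair of bonds? At the transition state of the nitro-bearing carbon at terminal nitrogen path, N9-C5 and N4-C7 are about equally far along. And where do these saddle points stand on the way from reactants to product? The transition state is early in both paths.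

How far apart are the two barriers? The barrier in electronic energy above the separated molecules at ωB97M-V/def2-TZVP//B3LYP-D3(BJ)/def2-SVP in the gas phase of the nitro-bearing carbon at terminal nitrogen path and that of the nitro-bearing carbon at substituted nitrogen path lie 0.2 kcal/mol apart, which counts as about the same. Does that allow a verdict between them? The nitro-bearing carbon at substituted nitrogen path and the nitro-bearing carbon at terminal nitrogen path lie too close to name a winner.

What can you compare at the saddle points themselves? Begin with the two ends of the azide chain: the two paths are about the same in the charge on N9 and the charge on N4, all at the transition state. The two alkene carbons come next. On the one path the calculation has C7 with a charge of 0.06 e at the transition state of the nitro-bearing carbon at substituted nitrogen path and C5 with a charge of -0.11 e. On the other path it has C5 with a charge of -0.07 e at the transition state of the nitro-bearing carbon at terminal nitrogen path and C7 with a charge of 0.02 e.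

And past the saddle points, what do the two products give? The reaction energy in electronic energy between the separate, relaxed molecules of the two sides at ωB97M-V/def2-TZVP//B3LYP-D3(BJ)/def2-SVP in the gas phase on the nitro-bearing carbon at substituted nitrogen path, -34.1 kcal/mol, and that on the nitro-bearing carbon at terminal nitrogen path, -33.6 kcal/mol, are about the same. One comparison remains, and you can weigh it beside the gap you have just seen: the barrier in electronic energy above the separated molecules at B3LYP-D3(BJ)/def2-SVP in the gas phase on the nitro-bearing carbon at substituted nitrogen path, 8.6 kcal/mol, is lower than that on the nitro-bearing carbon at terminal nitrogen path, 9.7 kcal/mol.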